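Question: for the addition of `CC(=O)[CH:8]=[N+:7]=[N-:9]` to `[CH2:4]=[C:6](C)C=O`, how does the computed barrier depend on the level at which the energy is evaluated?

The answer starts from the ring of atoms in which the bonds change. At the saddle point the reacting atoms C8, N7, N9, C4 and C6 form a ring of five. Written with labels, the step is `CC(=O)[CH:8]=[N+:7]=[N-:9].C[C:6](C=O)=[CH2:4]>>CC(=O)[C@H:8]1[N:7]=[N:9][CH2:4][C@:6]1(C)C=O`. The diazo compound `CC(=O)[CH:8]=[N+:7]=[N-:9]` brings three of these atoms: C8, which carries the acetyl group and one hydrogen, the central N7 with its formal positive charge, and the terminal N9 with its formal negative charge. The alkene `C[C:6](C=O)=[CH2:4]` brings the other two: C6, which bears a methyl and a formyl group, and the methylene end C4. Two bonds form: C8-C6 is a new bond between the substituted carbons, and N9-C4 is a new bond from the terminal nitrogen to the methylene end. Within the partners, C8-N7 drops to a single bond and C6-C4 drops to a single bond. The product `CC(=O)[C@H:8]1[N:7]=[N:9][CH2:4][C@:6]1(C)C=O` holds the double bond between the two nitrogen atoms and has stereocentres at C8 and C6.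

The saddle point and the minima on both sides were optimised at B3LYP-D3(BJ)/def2-SVP in the gas phase; every other level is a single point on those structures. What is open is this. How high is the barrier at the level of the optimisation? What do the two other levels give for the same step? Which way, and by how much, does each differ from the first?

An energy needs its convention: barriers are counted from the separated molecules; unless something else is named they are given in electronic energy, in the gas phase, at B3LYP-D3(BJ)/def2-SVP.

For the climb from the two free partners to the five-membered saddle point, the optimisation level yields a barrier of 13.8 kcal/mol in electronic energy above the separated molecules at B3LYP-D3(BJ)/def2-SVP in the gas phase. Next in the order of the names, with the related functional, comes a barrier of 21.7 kcal/mol in electronic energy above the separated molecules at B3LYP/6-31G(d)//B3LYP-D3(BJ)/def2-SVP in the gas phase. The third evaluation returns a barrier of 15.3 kcal/mol in electronic energy above the separated molecules at M06-2X/6-31G(d)//B3LYP-D3(BJ)/def2-SVP in the gas phase.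

Now the reaction energies, in the same order. The ring closure comes out with a -19.8 kcal/mol reaction energy in electronic energy between the separate, relaxed molecules of the two sides at B3LYP-D3(BJ)/def2-SVP in the gas phase. The second evaluation has a -14.2 kcal/mol reaction energy in electronic energy between the separate, relaxed molecules of the two sides at B3LYP/6-31G(d)//B3LYP-D3(BJ)/def2-SVP in the gas phase. The third has a -28.7 kcal/mol reaction energy in electronic energy between the separate, relaxed molecules of the two sides at M06-2X/6-31G(d)//B3LYP-D3(BJ)/def2-SVP in the gas phase.

The shifts of the barrier remain. Set against B3LYP-D3(BJ)/def2-SVP, B3LYP/6-31G(d)//B3LYP-D3(BJ)/def2-SVP raises the barrier, counted from the separated molecules, by 7.9 kcal/mol, both in electronic energy in the gas phase. Set against B3LYP-D3(BJ)/def2-SVP, M06-2X/6-31G(d)//B3LYP-D3(BJ)/def2-SVP raises the barrier, counted from the separated molecules, by 1.5 kcal/mol, both in electronic energy in the gas phase.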